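`Fc1cc(F)cc([C:1]([CH2:2][CH2:9][CH:3]=[CH2:7])=[CH2:4])c1`

Let us start with the ring of six reacting atoms at the saddle point: C1, C2, C9, C3, C7 and C4, in the shape the calculation calls a boat. We draw the reactant as `Fc1cc(F)cc([C:1]([CH2:2][CH2:9][CH:3]=[CH2:7])=[CH2:4])c1`. C1 carries the difluorophenyl group and the methylene end C4. The chain runs from C1 through C2 and C9 to C3, and C3 carries the other methylene end, C7.

Now we read the bonds off the drawing. C7-C4 forms between the two methylene ends. C9-C2 breaks in the middle of the chain. C3-C9 rises to a double bond, and C2-C1 rises to a double bond. C7-C3 drops to a single bond, and C1-C4 drops to a single bond. What we get is `Fc1cc(F)cc([C:1](=[CH2:2])[CH2:4][CH2:7][CH:3]=[CH2:9])c1`. Strip the labels and we hold `C=CCCC(=C)c1cc(F)cc(F)c1`, the same molecule we began with, so the two sides of the step are one and the same compound.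

That leaves us with the questions for the board. How high is the saddle point above the reactant? And how far does that number differ when we keep the structures and change only the level?

One convention before any energy: the level is B3LYP-D3(BJ)/def2-SVP in the gas phase and the energies are given in electronic energy, unless something else is named; a barrier is counted from the reactant at its lowest located minimum.

At the level that gave the structures we find a barrier in electronic energy above the reactant at its lowest located minimum at B3LYP-D3(BJ)/def2-SVP in the gas phase that comes to 37.5 kcal/mol.

We turn next to the other basis set, with single points on the same structures, and there we read a barrier in electronic energy above the reactant at its lowest located minimum at B3LYP-D3(BJ)/6-31G(d)//B3LYP-D3(BJ)/def2-SVP in the gas phase that comes to 37.1 kcal/mol. As for the shift, set against B3LYP-D3(BJ)/def2-SVP, B3LYP-D3(BJ)/6-31G(d)//B3LYP-D3(BJ)/def2-SVP moves the barrier, counted from the reactant at its lowest located minimum, by 0.4 kcal/mol, which counts as about the same, both in electronic energy in the gas phase.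

Then the remaining level on our list, again as single points, for which the computed value is a barrier in electronic energy above the reactant at its lowest located minimum at ωB97X-D/def2-SVP//B3LYP-D3(BJ)/def2-SVP in the gas phase that comes to 44.8 kcal/mol. For this saddle point, set against B3LYP-D3(BJ)/def2-SVP, ωB97X-D/def2-SVP//B3LYP-D3(BJ)/def2-SVP raises the barrier, counted from the reactant at its lowest located minimum, by 7.3 kcal/mol, both in electronic energy in the gas phase.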